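`C[N:4]([C:7](C1OCCO1)=[O:3])[Si:1](C)(C)C>>C/[N:4]=[C:7](\C1OCCO1)[O:3][Si:1](C)(C)C`

`C[N:4]([C:7](c1cccnc1)=[O:3])[Si:1](C)(C)C>>C/[N:4]=[C:7](\c1cccnc1)[O:3][Si:1](C)(C)C`

The two reactions drawn here belong to one class: read from left to right, each is a 1,3-shift of a silyl group from nitrogen to oxygen.

In both reactions the reacting core is the same: a tertiary amide whose nitrogen N4 bears a methyl group and a trimethylsilyl group, with Si1 as the silicon atom, and whose carbonyl carbon C7 is double-bonded to O3. The bond Si1-O3 forms and the bond Si1-N4 breaks. In the same step N4-C7 rises to a double bond and C7-O3 drops to a single bond. The methyl group stays on N4, and the three methyl groups of the silyl group stay on Si1. The one group that is changed is the third substituent on C7. It stands directly on C7, next to N4 and O3, the two atoms that bear Si1 in reactant and product. In the 1,3-dioxolan-2-yl member it is a saturated five-membered ring of three carbons and two oxygens, joined to C7 through the ring carbon that lies between the two oxygens. In the 3-pyridyl member it is a six-membered ring of five carbons and one nitrogen, joined to C7 through a carbon separated from the ring nitrogen by one ring carbon. Each product is a silyl imidate, in which C7 carries its ring, a double bond to N4 and a single bond to O3, and O3 bears Si1.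

No structure is optimised anew for the other kind of energy: geometries and harmonic frequencies are those of B3LYP-D3(BJ)/def2-SVP; both members' barriers are counted from the reactant at its lowest located minimum; every barrier below is computed at B3LYP-D3(BJ)/def2-SVP in the gas phase; which barrier is the lower is said only for gaps over 1.0 kcal/mol; zero-point-corrected means that the zero-point energy of the harmonic vibrations is added to the electronic energy.

For the 1,3-dioxolan-2-yl member the barrier in electronic energy is 18.8 kcal/mol, for the 3-pyridyl member it is 16.8 kcal/mol; between the two lies a gap of 2.0 kcal/mol, the 3-pyridyl member being the lower.

The 1,3-dioxolan-2-yl member's barrier stands at 18.0 kcal/mol and the 3-pyridyl member's at 16.2 kcal/mol in the zero-point-corrected energy; the gap is 1.8 kcal/mol, and the lower barrier is the 3-pyridyl member's.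

The barriers move by -0.8 kcal/mol for the 1,3-dioxolan-2-yl member and by -0.6 kcal/mol for the 3-pyridyl member between electronic energy and the zero-point-corrected energy; the gap between the two, counted as the 3-pyridyl member's barrier less the 1,3-dioxolan-2-yl member's, changes from -2.0 kcal/mol to -1.8 kcal/mol, by 0.2 kcal/mol.

For the 244 pairs counted in this class, which 171 reactions make up, the same change of the kind of energy moves a barrier by 0.5 kcal/mol in the median and a pair's gap by 0.2 kcal/mol, sizes without sign; eight of ten gaps move by 0.3 kcal/mol or less; 162 of the pairs have a gap that is called in electronic energy: in the zero-point-corrected energy the order is kept in 151 of these, turned round in none and too close to call in 11; this pair is among those counted.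

Turning to a further pair of the class, take the gap in electronic energy as the estimate of the gap in the zero-point-corrected energy, usually to within 0.3 kcal/mol; a barrier by itself moves by 0.5 kcal/mol in the median, at least twice as far as a gap (0.2 kcal/mol); the 0.3 kcal/mol comes from the spread of the gaps' moves and says nothing of the error of the harmonic treatment.

Worked on this pair: a move of 0.2 kcal/mol, within the allowance of 0.3 kcal/mol; and the order stands: the lower barrier is the 3-pyridyl member's in electronic energy and in the zero-point-corrected energy.

How often such an estimate holds was counted on some computed cases of the class; for further cases it may hold less often.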